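`C[B:5](C)[C@H:1]1[CH:9]=[CH:6][CH:7]=[C:4]1C1CC1>>C[B:5](C)[C@@H:9]1[CH:1]=[C:4](C2CC2)[CH:7]=[CH:6]1`

`C[B:5](C)[C@@H:1]1[CH:9]=[CH:6][CH:7]=[C:4]1c1ccccc1>>C[B:5](C)[C@H:9]1[CH:1]=[C:4](c2ccccc2)[CH:7]=[CH:6]1`

The two reactions drawn here belong to one class: read from left to right, each is a [1,5]-sigmatropic shift of a boryl group around a cyclopentadiene ring.

Common to the cyclopropyl member and the phenyl member: a cyclopentadiene ring running C1, C9, C6, C7, C4 and back to C1, with a dimethylboryl group whose boron, B5, is bonded to C1. C1 is the one saturated ring carbon and carries a hydrogen. The double bonds drawn in each reactant are C9-C6 and C7-C4. C9 is a direct ring neighbour of C1. B5-C1 breaks and B5-C9 forms in the same step. Around the ring, C1-C4 rises to a double bond and C6-C7 rises to a double bond, while C9-C6 drops to a single bond and C7-C4 drops to a single bond. The two methyl groups on boron stay as drawn. The one change between the members is the group on C4: a cyclopropyl ring in the cyclopropyl member, a phenyl ring in the phenyl member. C4 forms and breaks no bond to boron; it is next to C1, the carbon that gives up boron, and C1 stands between it and C9. Each product is again a cyclopentadiene, with the group still on C4 and with B5 and a hydrogen on C9, now the saturated ring carbon.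

At 1.0 kcal/mol or less a gap counts as too close to call; every barrier below is an electronic energy at B3LYP-D3(BJ)/def2-SVP; no structure is optimised anew in the solvent model: the geometries are the gas-phase ones; the zero of both barriers is the reactant at its lowest located minimum.

For the cyclopropyl member the barrier in the gas phase is 3.6 kcal/mol, for the phenyl member it is 4.6 kcal/mol: the two lie 1.0 kcal/mol apart, too close to call.

The barriers in a conductor-like polarizable continuum model of toluene are 3.6 kcal/mol for the cyclopropyl member and 4.7 kcal/mol for the phenyl member; the gap is 1.1 kcal/mol, and the lower barrier is the cyclopropyl member's.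

The cyclopropyl member's barrier moves by 0.0 kcal/mol from the gas phase to the conductor-like model of toluene, the phenyl member's by +0.1 kcal/mol; with its sign, as the phenyl member's barrier less the cyclopropyl member's, the gap reads +1.0 kcal/mol and then +1.1 kcal/mol: a move of 0.1 kcal/mol.

Over 71 counted pairs, made of 53 reactions of this class, a barrier's move has a median size of 0.1 kcal/mol, a gap's move one of 0.1 kcal/mol, and eight of ten gaps move by no more than 0.4 kcal/mol; of the 45 pairs whose gap is called in the gas phase, the order is kept in the conductor-like model of toluene by 42, turned round by none and too close to call for 3; this pair is among those counted.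

Turning to a further pair of the class, the gap in the conductor-like model of toluene is usually found within 0.4 kcal/mol of the gap in the gas phase; a single barrier moves no further here than a gap: 0.1 kcal/mol in the median against 0.1 kcal/mol; how true the continuum model is lies outside these numbers.

With 0.1 kcal/mol, the move of this pair's gap lies within the 0.4 kcal/mol that eight of ten keep; the order of the two is too close to call in the gas phase and called in the conductor-like model of toluene, with the cyclopropyl member the lower.

How often such an estimate holds was counted on some computed cases of the class; for further cases it may hold less often.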